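`FC(F)[CH2:3][OH:1].c1coc(C[CH:4]=[O:9])n1`

Right, what sits where. C3 carries a difluoromethyl group and the hydroxyl oxygen O1, and H1 sits on O1. H3 is one of the hydrogens on C3. C4 is an aldehyde carbon, double-bonded to O9. A methylene group joins C4 to a five-membered oxazole ring, at the ring carbon between nitrogen and oxygen.

Written out, the step is `FC(F)[CH2:3][OH:1].c1coc(C[CH:4]=[O:9])n1>>FC(F)[CH:3]=[O:1].c1coc(C[CH2:4][OH:9])n1`.

The step drawn here, read from left to right, is an uncatalysed transfer of two hydrogens from an alcohol to a carbonyl group.

I write down what must change. H3-C3 breaks and H3-C4 forms. O1-H1 breaks and H1-O9 forms. So two bonds form and two break. C3-O1 gains double-bond character. C4-O9 drops to a single bond. H3 travels from carbon to carbon. H1 travels from oxygen to oxygen. I commit to that reading of the drawing.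

What should this cost, and how should it run? The forecaster thought that the difluoromethyl group would pull electron density away from C3 and O1. It reasoned that this would make the alcohol a poor hydride donor. It expected the oxazolylmethyl group on C4 to activate the acceptor carbonyl weakly. The forecaster concluded that the deactivated donor would raise the barrier. The forecaster expected H1 to be the easier hydrogen to move. It argued that H1 would already share a bridge between the two oxygens in the complex. It reasoned that O1-H1 would change before H3-C4. The forecaster pictured the shift of H3 as the harder motion, which would place the transition state late. It expected a single transition state with no intermediate, so that the path would run in one stage.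

Enough from the drawing. I walk the path now, from the reactant end. I fix two conventions. Unless something else is named, barriers are counted from the complex of the two partners and given in electronic energy, in the gas phase, at B3LYP-D3(BJ)/def2-SVP. Charges are IAO charges and bond orders are Wiberg bond orders in the IAO basis.

I keep my eye on H3 and H1. 5% of the way along the stretch of the path in which the bonds change, the electronic energy at B3LYP-D3(BJ)/def2-SVP in the gas phase lies 13.9 kcal/mol above the complex of the two partners; H3-C4 measures 1.85 Å (bond order 0.06), H1-O9 measures 1.58 Å (0.12), H3-C3 measures 1.11 Å (0.87), O1-H1 measures 0.98 Å (0.75).

Where does the transition state lie? The transition state comes at 42% of the stretch of the path in which the bonds change.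

How high is that point? The calculation places the climb at a barrier of 39.1 kcal/mol in electronic energy above the complex of the two partners at ωB97M-V/def2-TZVP//B3LYP-D3(BJ)/def2-SVP in the gas phase. Beside it stands a barrier of 34.2 kcal/mol in electronic energy above the complex of the two partners at B3LYP-D3(BJ)/def2-SVP in the gas phase. The blind forecast of 45.0 kcal/mol for the barrier in electronic energy above the complex of the two partners at B3LYP-D3(BJ)/def2-SVP in the gas phase came out 10.8 kcal/mol too high.

The blind forecast that the transition state would be late does not hold: at the transition state the four forming and breaking bonds stand, on average, at 52% of their change in bond order; under 40% counts as early and over 60% as late, so it is central; the per cent of the stretch measures something else, the place on the way.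

Do the bonds change together or one after the other? Along the path H1-O9 and H3-C4 change together. As to the sequence, the blind forecast that O1-H1 would change before H3-C4 along the path stays open: the calculation does not settle it.

The forecast that the path would run in one stage holds: the path runs in one stage.

Now I turn to H3-C3 and O1-H1, and I read all four bonds once more. 98% of the way along the stretch of the path in which the bonds change, the electronic energy at B3LYP-D3(BJ)/def2-SVP in the gas phase lies 18.3 kcal/mol above the complex of the two partners; H3-C4 measures 1.11 Å (bond order 0.89), H1-O9 measures 0.97 Å (0.80), H3-C3 measures 1.97 Å (0.05), O1-H1 measures 1.76 Å (0.07).

The point at 98% of that stretch is not the path's end: its energy stands 9.3 kcal/mol above the minimum at the product end of the path. The step has a reaction energy that comes to 9.0 kcal/mol in electronic energy between the minima at the two ends of the path at B3LYP-D3(BJ)/def2-SVP in the gas phase.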